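`C(/c1ccc(OCC(=O)N)cc1)=N\N[C:8]([C:2](=[O:1])[NH:6][c:5]1c([O:7]C)ccc(C)c1)=[O:3]`

Two benzene rings stand at the ends of this molecule, joined by an open chain. The first ring carries a methyl group and a methoxy group whose oxygen, O7, sits on the ring carbon beside C5, and C5 bears the amide nitrogen N6. From N6 the chain runs through the oxalyl carbons C2 and C8, then a hydrazone unit, to the second ring, which holds an oxyacetamide group on the opposite ring carbon. The structure is `C(/c1ccc(OCC(=O)N)cc1)=N\N[C:8]([C:2](=[O:1])[NH:6][c:5]1c([O:7]C)ccc(C)c1)=[O:3]`. The moving part is the bond C2-N6. The step is a rotation around the carbon-nitrogen bond of an N-aryl amide. The aryl ring hangs on N6 through C5, and H6 completes the nitrogen. OrbMol v2 (a neural network potential) yielded both geometries and energies.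

Given the structures, the kind of step and a remark on the starting form, and no number, the forecaster read the start as the usual trans secondary amide, with H6 placed to reach both O3 and O7 in bifurcated hydrogen bonding, which it took to make an especially deep minimum. It reasoned that turning about C2-N6 broke the overlap of the nitrogen lone pair with the carbonyl, and that the electron-poor oxalyl neighbour made C2 a stronger acceptor and raised the cost. It then weighed the aryl ring, which still took up some of that density at the transition state, and judged that these effects roughly offset, leaving an ordinary amide barrier with the lost hydrogen bonds adding somewhat to it. For the end it pictured H6 beside O1 and the aryl ring pushed toward the C8 carbonyl, and it concluded that the twisted ring, lost contacts and poorer dipoles left that form uphill, with partial relief from the oxalyl torsion. Last, it reasoned that the axis, stripped of its partial double bond at a pyramidalised nitrogen, stretched at the saddle point.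

The scale is gas-phase electronic energy, from the starting minimum, unless said otherwise. The turn passes over a 24.1 kcal/mol barrier in electronic energy. The path started from one initial conformer. The guess for the barrier in electronic energy, 19.0 kcal/mol, lay 5.1 kcal/mol too low. The same step carries a free energy barrier of 23.3 kcal/mol at 298 K and one atmosphere (low modes treated after Grimme). Counted from the start, the final form is 7.8 kcal/mol higher in electronic energy. The guess for the end minus the start in electronic energy, 7.0 kcal/mol, was 0.8 kcal/mol too low. In free energy at 298 K the end lies at 7.6 kcal/mol against the start. The final form sits behind a return barrier of 16.3 kcal/mol in electronic energy.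

The torsions trace the path of the turn. At the start C5 stands on the side of O1, and at the end H6 does. The torsion angle O1-C2-N6-H6 goes from about 180° through 64° at the saddle to about 0°. The dihedral angle O1-C2-N6-C5 is about 0° at the start, -65° at the saddle and about -165° at the end. At the saddle point both groups on N6 lean toward O1, one on each face of the carbonyl plane. C2-N6 is 1.34 Å at the start, 1.43 Å at the transition state and 1.35 Å at the end. The guess of 1.43 Å for the axis at the saddle point met the computed value. The angle sum at N6 reads about 340° at the transition state, against 360° at the start and 358° at the end. Attention then moves outward from the axis. C2-C8 keeps the value 1.54 Å from start to end. At the saddle point the departure from flat about C2-C8 comes to about 15°; it is about 0° at the start and about 25° at the end. The contacts of H6 follow. H6···O7 reads 3.7 Å at the saddle, against 2.2 Å at the start and 3.4 Å at the end. H6···O3 moves from 2.2 Å through 3.4 Å at the saddle to 3.8 Å. OrbMol v2 mimics ωB97M-V/def2-TZVPD. A turn about C5-N6 comes with the motion. Just one of the two paths over the top was computed.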